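Look at the step on the board today, class, and read it with me before any number appears: `C[S:3]C.C1C[CH:7]([Cl:9])C1>>C[S+:3](C)[CH:7]1CCC1.[Cl-:9]`. The forecaster reasoned that charge would have to be created here from two neutral molecules. The step drawn here, read from left to right, is a bimolecular alkylation of a sulfide by an alkyl halide to a sulfonium salt. Partner A is `C[S:3]C`, which bears S3, and partner B is `[Cl:9][CH:7]1CCC1`, which bears C7 and Cl9. What can you read off the drawing? S3 carries two methyl groups. C7 sits in a four-membered ring, bonded to Cl9 and to two ring methylene groups. The bonds that change are S3-C7, which forms, and C7-Cl9, which breaks.

How high should the barrier be, then? The forecaster reasoned that two features of the structure would raise it. The two ring methylene groups at C7 should hinder the backside approach of a sulfur that carries two methyl groups. The four-membered ring should also resist the flattening that the attacked carbon would need. The forecaster judged that S3 would be a soft but only moderately strong nucleophile. It judged that chloride would be a fair leaving group and no better. The forecaster inferred a figure for the barrier from these points.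

What should the transition state look like? The forecaster concluded that it would be late because the ions would gain their stability only late along the path and because the sulfur would be soft and polarizable. The carbon-chlorine bond should be stretched well beyond its normal length. The sulfur-carbon bond should already be formed to a considerable degree. The forecaster expected the breaking bond to end up slightly longer than the forming one.

Now leave that reasoning and open the calculation. Energies are given in free energy (low modes after Grimme, 1 atm) at ωB97M-V/def2-TZVP//B3LYP-D3(BJ)/ma-def2-SVP (with p functions on hydrogen) in a conductor-like polarizable continuum model of acetonitrile, unless something else is named, and a barrier is counted from the separated molecules; the geometries were optimised in that medium too. How high is the climb? The calculation gives a barrier of 36.2 kcal/mol in free energy (low modes after Grimme, 1 atm) above the separated molecules at ωB97M-V/def2-TZVP//B3LYP-D3(BJ)/ma-def2-SVP (with p functions on hydrogen) in a conductor-like polarizable continuum model of acetonitrile. The blind forecast of 32.0 kcal/mol for the barrier in free energy (low modes after Grimme, 1 atm) above the separated molecules at ωB97M-V/def2-TZVP//B3LYP-D3(BJ)/ma-def2-SVP (with p functions on hydrogen) in a conductor-like polarizable continuum model of acetonitrile came out 4.2 kcal/mol too low. Across the whole step there is a reaction energy in free energy (low modes after Grimme, 1 atm) between the separate, relaxed molecules of the two sides at ωB97M-V/def2-TZVP//B3LYP-D3(BJ)/ma-def2-SVP (with p functions on hydrogen) in a conductor-like polarizable continuum model of acetonitrile that comes to 4.1 kcal/mol.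

Next, the saddle point itself. Is it a true saddle point? The optimised structure has a single imaginary frequency of 357i cm-1. Which bonds move in that mode? Of the stretching of the two forming and breaking bonds in the imaginary mode, S3-C7 makes up 50%.

Take the forming bond at its destination and work back from there. The path ends with S3-C7 at 1.83 Å at the product end of the path, and the saddle point has S3-C7 at 2.64 Å at the transition state. The forecast of 2.38 Å for S3-C7 came out 0.26 Å too short. Now the bond that breaks, which you should follow from its starting point. The path opens with C7-Cl9 at 1.83 Å at the reactant end of the path, and the saddle point has C7-Cl9 at 2.53 Å at the transition state. The forecast of 2.45 Å for C7-Cl9 came out 0.08 Å too short, which counts as a hit. The guess that the breaking bond would be slightly longer than the forming one does not hold: at this saddle point it is the shorter.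

Two frontier gaps can be drawn between the partners, so put both on your sketch. The gap from the HOMO of partner A to the LUMO of partner B at B3LYP-D3(BJ)/ma-def2-SVP (with p functions on hydrogen), 6.4 eV, is smaller than the gap from the HOMO of partner B to the LUMO of partner A at B3LYP-D3(BJ)/ma-def2-SVP (with p functions on hydrogen), 8.5 eV.

Which partner gives up charge, and how far has each bond travelled? Before you answer, fix your terms. Bond orders are Wiberg bond orders in the IAO basis and charges are IAO charges, at B3LYP-D3(BJ)/ma-def2-SVP (with p functions on hydrogen). Follow the chlorine first: Cl9 carries -0.19 e on Cl9 at the reactant end of the path and then -0.73 e on Cl9 at the transition state. The sulfur comes next: S3 carries 0.04 e on S3 at the reactant end of the path and then 0.22 e on S3 at the transition state. Between the two molecules, partner A has given up 0.25 e of charge at the transition state.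

Last question for today: how far along is the saddle point? The calculation has an S3-C7 bond order of 0.30 at the transition state beside a C7-Cl9 bond order of 0.34. As for the distance covered, S3-C7 has covered 32% of the way to its product bond order, and C7-Cl9 has covered 64% of the way to its product bond order. On average the two forming and breaking bonds stand at 48% of their change in bond order. The blind forecast that the transition state would be late does not hold: this is a central transition state.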